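In `C[C@@H:4]1[C:1](=O)[NH:3][C@@H:7]1C` a methyl group and a hydrogen sit on C4, and a methyl group and a hydrogen sit on C7. C1 is the carbonyl carbon and bears the oxygen, and N3 bears one hydrogen. Nothing beyond these groups is attached to the ring. The molecule is a beta-lactam, a cyclic amide whose ring holds one nitrogen and three carbons. C4 and C7 are both stereocentres as drawn.

The reaction as drawn is `C[C@@H:4]1[C:1](=O)[NH:3][C@@H:7]1C>>C/[CH:4]=[CH:7]\C.O=[C:1]=[NH:3]`. Steps of two public data sets, computed anew, with the same pattern of forming, breaking and order-changing bonds between the same elements make up its class.

Which ring bonds are lost? Two bonds break: C4-C1, which joins a methyl-bearing carbon to the carbonyl carbon, and C7-N3, which joins the other methyl-bearing carbon to the nitrogen. These two bonds share no atom, and their loss opens the ring at two places. The reactant falls into two molecules.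

What becomes of the two ring bonds that remain? C7-C4 rises to a double bond, the new bond of the alkene `C/C=C\C`, drawn cis, with a methyl group and a hydrogen on each of its two carbons. N3-C1 rises to a double bond in isocyanic acid `[NH:3]=[C:1]=O`, where C1 now bears two double bonds, one to N3 and one to its oxygen.

Does any atom change partners beyond this? No bond forms between atoms that were unbonded in the reactant, and no hydrogen passes from one atom to another.

What shape do the reacting atoms take on the way? At the saddle point, C1, N3, C7 and C4 form a ring of four atoms.

Gas phase, electronic energies, barriers from the minimum at the reactant end of the path; the geometries come from B3LYP-D3(BJ)/def2-SVP.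

This step's barrier reads 49.7 kcal/mol at B3LYP/def2-SVP and 49.2 kcal/mol at B3LYP-D3(BJ)/def2-SVP, a move by -0.5 kcal/mol.

Among the 85 steps of its class computed alike the median move is -0.5 kcal/mol; between -0.8 kcal/mol and +0.1 kcal/mol lie eight of ten: this step lies inside that span.

A small median move, -0.5 kcal/mol: what counts on a next step of this class computed alike is the allowance, 0.6 kcal/mol around the barrier at B3LYP/def2-SVP with the median added: it held in eight of ten or more of these steps.

For this step the sum is 49.2 kcal/mol and the barrier at B3LYP-D3(BJ)/def2-SVP 49.2 kcal/mol: 0.0 kcal/mol apart, within the allowance; with nothing added the two barriers lie 0.5 kcal/mol apart; this step is one of the 85 steps counted.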